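The cyclobutyl member: `c1ccc([C:1]2=[C:5](C3CCC3)[C:4](=[O:7])[C:9](=[O:3])[O:6]2)cc1>>[O+:3]#[C-:9].c1ccc([C:1](=[O:6])[C:5](C2CCC2)=[C:4]=[O:7])cc1`. The trifluoromethyl member: `FC(F)(F)[C:5]1=[C:1](c2ccccc2)[O:6][C:9](=[O:3])[C:4]1=[O:7]>>[O+:3]#[C-:9].FC(F)(F)[C:5]([C:1](c1ccccc1)=[O:6])=[C:4]=[O:7]`.

The two reactions shown share their class: either one, taken from left to right as drawn, is a loss of carbon monoxide from a furan-2,3-dione to an alpha-oxoketene.

Both reactions have the same kind of ring on the left-hand side: five atoms, O6, C1, C5, C4 and C9, with a phenyl group on C1. Both have carbon monoxide on the right-hand side. In the ring, C4 carries O7 as a ketone, C9 carries O3 as the ester carbonyl, and C5-C1 is the ring double bond. On the right-hand side, beside the carbon monoxide made of C9 and O3, stands an open-chain molecule in which the phenyl ketone carbon C1 is joined through C5 to the ketene carbon C4. Two single bonds are gone in both members: O6-C9 and C9-C4. That takes C9 out of the ring. C9-O3 rises to a triple bond, O6-C1 rises to a double bond, C4-C5 rises to a double bond, and C5-C1 drops to a single bond. The one group that differs is the one on C5: a cyclobutyl ring in the cyclobutyl member, a trifluoromethyl group in the trifluoromethyl member. It is attached to C5 on the left-hand side and on the right-hand side alike. C5 is itself an atom whose bonds change, and it stands next to both C4 and C1.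

Either member's reaction energy is a difference between the separate, relaxed molecules of the two sides: right-hand side less left-hand side; the structures of reactants and products were optimised once, at B3LYP-D3(BJ)/def2-SVP, and both levels use them; gas phase and electronic energy are common to the four reaction energies; lower means more negative or less positive, and a lower member is named only where the two differ by more than 1.0 kcal/mol. Taken at B3LYP-D3(BJ)/def2-SVP, the reaction energy is 24.0 kcal/mol in the cyclobutyl member's case and 23.3 kcal/mol in the trifluoromethyl member's; with a difference of 0.7 kcal/mol no lower member is named. At ωB97M-V/def2-TZVP the reaction energy of the cyclobutyl member is 15.9 kcal/mol and that of the trifluoromethyl member 14.3 kcal/mol; the difference comes to 1.6 kcal/mol, and the lower value belongs to the trifluoromethyl member. The trifluoromethyl member's reaction energy less the cyclobutyl member's equals the energy of an exchange on paper, in which the trifluoromethyl member's reaction runs forwards and the cyclobutyl member's backwards. Putting ωB97M-V/def2-TZVP in place of B3LYP-D3(BJ)/def2-SVP shifts the cyclobutyl member's reaction energy by -8.1 kcal/mol and the trifluoromethyl member's by -9.0 kcal/mol; the difference was -0.7 kcal/mol and becomes -1.6 kcal/mol: a change of 0.9 kcal/mol. In this class, where 345 pairs of 238 reactions are counted, the median shift of a reaction energy is 8.0 kcal/mol in size, the median change of a difference 0.5 kcal/mol; eight in ten differences change by 1.8 kcal/mol or less; a lower member is named at B3LYP-D3(BJ)/def2-SVP in 200 pairs; at ωB97M-V/def2-TZVP that member stays lower in 177, gives way in none, and the call is too close in 23; this pair is one of the pairs counted for the class. For one more pair from the class, estimate the difference at ωB97M-V/def2-TZVP by the one at B3LYP-D3(BJ)/def2-SVP; eight times out of ten the two lie within 1.8 kcal/mol; of the 200 ranked pairs the ranking survives in 177; for a single reaction energy the median shift is 8.0 kcal/mol: at least twice a difference's 0.5 kcal/mol; what is measured is the change of level, not the error of either level. Carried over unchanged, this pair's difference would be off by 0.9 kcal/mol, within the 1.8 kcal/mol allowed; no ranking can be given at B3LYP-D3(BJ)/def2-SVP; at ωB97M-V/def2-TZVP the trifluoromethyl member is the lower.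

How often such an estimate holds was counted on some computed cases of the class; for further cases it may hold less often.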